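Question: in `CS[C:1]1=[C:11](C)[C@@H:4]2[C:8](=O)[O:2][C@H:5]1[C:6](C(F)(F)F)=[CH:9]2>>O=[C:8]=[O:2].CS[c:1]1[cH:5][c:6](C(F)(F)F)[cH:9][cH:4][c:11]1C`, which bonds between the labelled atoms have to break, which are new, and what stands on each side of the step?

The step drawn here, read from left to right, is a retro-Diels-Alder loss of carbon dioxide from the bicyclic adduct of a 2-pyrone and an alkyne.

The bonds that have to break are C4-C8 and C5-O2, and no bond forms between two atoms that are apart in the reactant. The reactant is a bicycle with C4 and C5 as its bridgeheads, each carrying one hydrogen, and three bridges run between them. One bridge leads from C4 through C11 to C1 and on to C5, with the double bond C11-C1 in it; C11 bears a methyl group and C1 a methylthio group. A second bridge leads from C4 through C9 to C6 and on to C5, with the double bond C9-C6 in it; C9 bears a hydrogen and C6 a trifluoromethyl group. The third bridge is an ester group: its carbonyl carbon C8 is bonded to C4, and its ring oxygen O2 is bonded to C5.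

The product side holds two molecules. One is carbon dioxide, made of C8, O2 and the carbonyl oxygen, and O2-C8 rises to a double bond. The other is a benzene ring built from C1, C11, C4, C9, C6 and C5. In that ring C4-C9, C4-C11, C6-C5 and C5-C1, all drawn single in the reactant, gain double-bond character, while C9-C6 and C11-C1, drawn double in the reactant, are ring bonds of the benzene. C4 and C5 carry stereo marks in the reactant and none on the product side.

A reaction energy is the difference between the separate, relaxed molecules of the two sides; electronic energies in the gas phase are used throughout; the two levels differ in how the energy is computed, not in the structures: the geometries are those of B3LYP-D3(BJ)/def2-SVP.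

From B3LYP-D3(BJ)/def2-SVP to B3LYP-D3(BJ)/def2-TZVP this step's reaction energy goes from -44.9 kcal/mol to -50.9 kcal/mol: a shift of -6.0 kcal/mol.

Over 367 counted steps of this class, the shift has a median of -5.2 kcal/mol, eight of ten from -6.1 kcal/mol to -4.8 kcal/mol; this step, one of those counted, lies inside that span.

For a further step of this class, the estimate of the reaction energy at B3LYP-D3(BJ)/def2-TZVP is the value at B3LYP-D3(BJ)/def2-SVP less 5.2 kcal/mol, give or take 0.9 kcal/mol (how far that span reaches from its median); the margin tells how well the one level can stand in for the other in this class, not how accurate either is.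

For this step the rule yields -44.9 kcal/mol less 5.2 kcal/mol, that is -50.1 kcal/mol, where B3LYP-D3(BJ)/def2-TZVP gives -50.9 kcal/mol, a gap of 0.8 kcal/mol, inside the margin. On the same geometries the more reliable ωB97M-V/def2-TZVP gives this step a reaction energy of -42.1 kcal/mol.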